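Let us begin with what the board shows us. The reaction as drawn is `C[C:5](C)=[CH2:2].CC(C)[C:1](=[O:10])[O:3][OH:6]>>C[C:5]1(C)[CH2:2][O:6]1.CC(C)[C:1]([OH:10])=[O:3]`. The peracid `CC(C)[C:1](=[O:10])[O:3][OH:6]` carries the oxygen O6 at the end of its peroxide chain, with H6 on it, and the alkene `[CH2:2]=[C:5](C)C` has C5 bearing two methyl groups and C2 as a bare methylene end. C2-O6 and C5-O6 form, so the oxygen bridges the two alkene carbons. O6-O3 and O6-H6 break, and H6-O10 forms on the carbonyl oxygen of the peracid.

Now we make one change. We replace one methyl group on C5 by a difluoromethyl group and get `[CH2:2]=[C:5](C)C(F)F`, with the same peracid. C5 is a reacting atom, one that takes up a bond to O6. The two fluorines stand on the carbon joined to it, and C2 keeps its two hydrogens.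

What should this do? The forecaster reasoned that the peracid would act as an electrophilic oxygen donor. It argued that a methyl group would donate electron density into the double bond. It reasoned that the two fluorines would pull density out of the double bond and sink its highest occupied orbital. The forecaster expected the methyl member to have the lower barrier. It also guessed a figure for the gap between the two.

Here the level is ωB97M-V/def2-TZVP//B3LYP-D3(BJ)/def2-SVP in the gas phase, energies are told in electronic energy and a barrier is measured from the separated molecules, save where something else is named. For the order of the two members, the blind forecast that the methyl member would have the lower barrier holds: the barrier in electronic energy above the separated molecules at ωB97M-V/def2-TZVP//B3LYP-D3(BJ)/def2-SVP in the gas phase for the difluoromethyl member, 25.8 kcal/mol, is higher than that for the methyl member, 21.8 kcal/mol. The size of the gap is the other question, and the blind forecast of 4.0 kcal/mol for the gap by which the methyl member would lie below the other, both barriers taken in electronic energy above the separated molecules at ωB97M-V/def2-TZVP//B3LYP-D3(BJ)/def2-SVP in the gas phase, came out exactly right, which counts as a hit. Going from methyl to difluoromethyl on C5, the barrier in electronic energy above the separated molecules at ωB97M-V/def2-TZVP//B3LYP-D3(BJ)/def2-SVP in the gas phase of the difluoromethyl member lies 4.0 kcal/mol above that of the methyl member. In the calculation a second pair of barriers stands beside these: the barrier in electronic energy above the separated molecules at B3LYP-D3(BJ)/def2-SVP in the gas phase for the methyl member, 10.6 kcal/mol, is lower than that for the difluoromethyl member, 13.9 kcal/mol.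

Let us turn to the two transition states and walk through the bonds. Before we talk about how far each bond has come, a word on the yardstick: by bond order is meant the Wiberg bond order in the IAO basis, at B3LYP-D3(BJ)/def2-SVP. The transition state is early in both members. We start at C5, the atom that carries the new group, and there C5-O6 at the transition state of the difluoromethyl member, 2.05 Å, is shorter than that bond at the transition state of the methyl member, 2.14 Å. Next we set that bond beside C2-O6 within each member. C2-O6 at the transition state of the methyl member, 2.04 Å, is shorter than C5-O6, 2.14 Å. In the other member, C2-O6 at the transition state of the difluoromethyl member, 2.03 Å, and C5-O6, 2.05 Å, are about the same.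

Now we step back to the whole set of bonds, and the two members are about the same in the C2-O6 distance, the O6-H6 distance, the O6-O3 distance, the mean share of their change in bond order that the several forming and breaking bonds have made and the synchronicity, all at the transition state. Within each member we can rank O6-O3 against the hydrogen transfer. O6-O3 is further along than H6-O10 at the transition state of the methyl member, and at the transition state of the difluoromethyl member, O6-O3 is further along than H6-O10.

Where does the step end? The reaction energy in electronic energy between the separate, relaxed molecules of the two sides at ωB97M-V/def2-TZVP//B3LYP-D3(BJ)/def2-SVP in the gas phase for the methyl member, -50.7 kcal/mol, and that for the difluoromethyl member, -49.8 kcal/mol, are about the same.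

That leaves the bond that H6 makes to O10, and H6-O10 at the transition state of the methyl member, 1.62 Å, is longer than that bond at the transition state of the difluoromethyl member, 1.56 Å. Does the H6-O10 distance at the transition state go along with the barrier in this pair?

In this pair the lower barrier in electronic energy above the separated molecules at ωB97M-V/def2-TZVP//B3LYP-D3(BJ)/def2-SVP in the gas phase goes with the longer H6-O10 distance at the transition state.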